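Two bonds have to break in `C[c:3]1[n:6][n:8][n:1](-c2ccc(OC(F)(F)F)cc2)[n:2]1>>C[C:3]#[N+:2][N-:1]c1ccc(OC(F)(F)F)cc1.[N:6]#[N:8]`: C3-N6 and N1-N8. The reactant is a five-membered ring of one carbon and four nitrogens, with the methyl group on the carbon and the trifluoromethoxy-substituted phenyl ring on a nitrogen. N6 and N8 leave as dinitrogen, drawn with a triple bond between them. The other product holds C3, N2 and N1 as a chain: C3 carries the methyl group, N1 carries the phenyl ring, and the drawing puts a triple bond between C3 and N2, a positive charge on N2 and a negative charge on N1. As drawn, from left to right, this step is a loss of dinitrogen from a 2,5-disubstituted tetrazole to a nitrile imine. How high does the saddle point lie above the reactant, how far apart are the two ends of the path, and how far do these numbers differ from one level of theory to the next? The saddle point and the minima on both sides were optimised at B3LYP-D3(BJ)/def2-SVP. What follows is electronic energy at B3LYP-D3(BJ)/def2-SVP in the gas phase wherever nothing else is named, with each barrier counted from the minimum at the reactant end of the path. For the saddle point, the calculation finds a 38.3 kcal/mol barrier in electronic energy above the minimum at the reactant end of the path at B3LYP-D3(BJ)/def2-SVP in the gas phase. The two ends of the path are separated by a reaction energy of 17.4 kcal/mol in electronic energy between the minima at the two ends of the path at B3LYP-D3(BJ)/def2-SVP in the gas phase.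

Every other level here is a single point on those optimised structures. The series opens with M06-2X/6-311+G(d,p). The saddle point there carries a 43.9 kcal/mol barrier in electronic energy above the minimum at the reactant end of the path at M06-2X/6-311+G(d,p)//B3LYP-D3(BJ)/def2-SVP in the gas phase. The two ends of the path now stand apart by a reaction energy of 15.7 kcal/mol in electronic energy between the minima at the two ends of the path at M06-2X/6-311+G(d,p)//B3LYP-D3(BJ)/def2-SVP in the gas phase. In electronic energy in the gas phase, the change from B3LYP-D3(BJ)/def2-SVP to M06-2X/6-311+G(d,p)//B3LYP-D3(BJ)/def2-SVP raises the barrier, counted from the minimum at the reactant end of the path, by 5.6 kcal/mol.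

The next two levels share a functional and differ in basis set. Taking the pair in turn, the saddle point is assigned a 46.7 kcal/mol barrier in electronic energy above the minimum at the reactant end of the path at PBE0-D3(BJ)/def2-SVP//B3LYP-D3(BJ)/def2-SVP in the gas phase. The ends of the path are separated by a reaction energy of 27.3 kcal/mol in electronic energy between the minima at the two ends of the path at PBE0-D3(BJ)/def2-SVP//B3LYP-D3(BJ)/def2-SVP in the gas phase. In electronic energy in the gas phase, the change from B3LYP-D3(BJ)/def2-SVP to PBE0-D3(BJ)/def2-SVP//B3LYP-D3(BJ)/def2-SVP raises the barrier, counted from the minimum at the reactant end of the path, by 8.4 kcal/mol. The other member of the pair assigns the saddle point a 44.5 kcal/mol barrier in electronic energy above the minimum at the reactant end of the path at PBE0-D3(BJ)/def2-TZVP//B3LYP-D3(BJ)/def2-SVP in the gas phase. Its ends of the path are separated by a reaction energy of 23.8 kcal/mol in electronic energy between the minima at the two ends of the path at PBE0-D3(BJ)/def2-TZVP//B3LYP-D3(BJ)/def2-SVP in the gas phase. In electronic energy in the gas phase, the change from B3LYP-D3(BJ)/def2-SVP to PBE0-D3(BJ)/def2-TZVP//B3LYP-D3(BJ)/def2-SVP raises the barrier, counted from the minimum at the reactant end of the path, by 6.3 kcal/mol.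

The series closes with ωB97X-D/def2-SVP, which has the basis set of the geometry's own level. The saddle point now carries a 48.8 kcal/mol barrier in electronic energy above the minimum at the reactant end of the path at ωB97X-D/def2-SVP//B3LYP-D3(BJ)/def2-SVP in the gas phase. The ends of the path stand apart by a reaction energy of 24.6 kcal/mol in electronic energy between the minima at the two ends of the path at ωB97X-D/def2-SVP//B3LYP-D3(BJ)/def2-SVP in the gas phase. In electronic energy in the gas phase, the change from B3LYP-D3(BJ)/def2-SVP to ωB97X-D/def2-SVP//B3LYP-D3(BJ)/def2-SVP raises the barrier, counted from the minimum at the reactant end of the path, by 10.5 kcal/mol.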